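`Fc1ccccc1-[c:2]1[n:7][n:4][n:9](-c2ccccc2)[n:8]1`

Which groups sit on the reacting atoms? C2 carries a phenyl ring with fluorine on the carbon next to the point of attachment. N9 carries a plain phenyl ring. The other three ring atoms, N7, N4 and N8, carry no group at all. The step as drawn is `Fc1ccccc1-[c:2]1[n:7][n:4][n:9](-c2ccccc2)[n:8]1>>Fc1ccccc1[C:2]#[N+:8][N-:9]c1ccccc1.[N:7]#[N:4]`.

What is the starting structure? It is a five-membered ring of one carbon and four nitrogen atoms, with one substituent on the carbon and one on a nitrogen. Going round from C2, the ring runs through N7, N4, N9 and N8 and back to C2. N9 stands between N4 and N8, and C2 stands between N7 and N8.

Which bonds must break? The product side holds a molecule of dinitrogen made of N4 and N7, and that pair has to leave the ring. It is tied to the rest at two points, C2-N7 and N9-N4, and both of these bonds break in the step. No bond forms: the atoms that stay connected were already neighbours in the ring.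

What is left of the ring? A chain of three atoms, C2, N8 and N9, holds the fluorinated ring at one end and the plain phenyl ring at the other. As drawn, C2-N8 is a triple bond in this product, N8 bears a formal positive charge and N9 a formal negative charge. The departing pair, joined by N4-N7, is drawn with a triple bond too.

How high is the pass between the ring and these two products?

No structure was relaxed in a solvent: each number there rests on single points at the gas-phase geometries and is set against the gas phase; energies are electronic, at B3LYP-D3(BJ)/def2-SVP, the barrier counted from the minimum at the reactant end of the path; 0.5 kcal/mol or less counts as about the same. For the loss of the pair from the ring, the calculation finds a barrier of 37.7 kcal/mol in the gas phase. The conductor-like model raises the barrier by 1.7 kcal/mol in acetonitrile and raises it by 1.0 kcal/mol in toluene. SMD raises the barrier by 2.7 kcal/mol in acetonitrile and raises it by 1.9 kcal/mol in toluene. Between the conductor-like model and SMD the barrier differs most for acetonitrile: by 1.0 kcal/mol, SMD's being the higher.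

The charges are IAO charges. The labelled atoms are the ring atoms as drawn, C2, N7, N4, N9 and N8: at them C2-N7 and N9-N4 break, and C2-N8 and N4-N7 become the triple bonds of the products. Signs aside, the labelled atoms bear 0.54 e less charge at the transition state than at the reactant end of the path. Of every 100 steps computed alike whose labelled atoms bear over 0.10 e less charge, signs aside, at the transition state, acetonitrile in the conductor-like model lowers the barrier in 31, leaves it about the same in 35 and raises it in 34: this step is one of the 34 with the higher barrier; in SMD acetonitrile raises this step's barrier.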